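A: Take the two reactants as drawn, `O=[C:9]1[CH:6]=[C:7](c2ccccc2)[C@@H:5]1C(F)(F)F` and `O=[C:9]1[CH:6]=[C:7](c2ccccc2)[C@@H:5]1Cl`. Each is a four-membered ring that carries a carbonyl group and a phenyl group. The carbonyl carbon is C9, the phenyl group stands on C7, and C5 is the saturated ring carbon. The two differ on C5: a trifluoromethyl group in one member, a chloro group in the other.

B: How does C5 relate to the bonds that change?

A: It is one end of C9-C5, and C9-C5 breaks. C9-C6 rises to a double bond, C7-C5 rises to a double bond, and C6-C7 drops to a single bond. The ring opens to `O=C=C/C(=C\C(F)(F)F)c1ccccc1` in the trifluoromethyl member and to `O=C=C/C(=C\Cl)c1ccccc1` in the chloro member. The varied group stands on a reacting atom.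

B: What would one expect from those structures alone?

A: The forecaster reasoned that a chlorine lone pair would donate into the breaking bond. The forecaster thought the trifluoromethyl group would pull density out of that bond. The forecaster expected the chloro member to have the lower barrier and guessed a figure for the gap.

B: What does the calculation give for the barriers?

A: Unless something else is named, an energy here is an electronic energy at ωB97M-V/def2-TZVP on geometries from B3LYP-D3(BJ)/def2-SVP in the gas phase, and a barrier is counted from the reactant at its lowest located minimum. The blind forecast that the chloro member would have the lower barrier does not hold: the barrier in electronic energy above the reactant at its lowest located minimum at ωB97M-V/def2-TZVP//B3LYP-D3(BJ)/def2-SVP in the gas phase for the trifluoromethyl member, 27.1 kcal/mol, is lower than that for the chloro member, 34.5 kcal/mol.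

B: And the size of the gap?

A: The blind forecast of 5.0 kcal/mol for the gap by which the chloro member would lie below the other, both barriers taken in electronic energy above the reactant at its lowest located minimum at ωB97M-V/def2-TZVP//B3LYP-D3(BJ)/def2-SVP in the gas phase, came out 12.4 kcal/mol too large. In the calculation, the barrier in electronic energy above the reactant at its lowest located minimum at ωB97M-V/def2-TZVP//B3LYP-D3(BJ)/def2-SVP in the gas phase of the chloro member lies 7.4 kcal/mol above that of the trifluoromethyl member.

B: Now the transition states. What can be said of their bonds and charges?

A: Bond orders are Wiberg bond orders in the IAO basis and charges are IAO charges, at B3LYP-D3(BJ)/def2-SVP. At the carbonyl end of the ring, the two members are about the same in the share of its change in bond order that C9-C5 has made and the charge on C9, all at the transition state.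

B: And at the atom that carries the group?

A: The charge on C5 at the transition state of the trifluoromethyl member, -0.32 e, is more negative than that at the transition state of the chloro member, -0.26 e.

B: Where on the path do they stand?

A: The transition state is late in both members.

B: Where does the step end?

A: The reaction energy in electronic energy between the separate, relaxed molecules of the two sides at ωB97M-V/def2-TZVP//B3LYP-D3(BJ)/def2-SVP in the gas phase for the trifluoromethyl member, 1.0 kcal/mol, and that for the chloro member, 1.1 kcal/mol, are about the same.

B: One more look at the barriers: what of the method used for the geometries?

A: There, the barrier in electronic energy above the reactant at its lowest located minimum at B3LYP-D3(BJ)/def2-SVP in the gas phase for the trifluoromethyl member, 25.3 kcal/mol, is lower than that for the chloro member, 32.5 kcal/mol.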